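`COC(=O)[C:5]#[N+:6][N-:3]C.COC[C:9]#[N:4]`

Five atoms make up the ring in which the bonds change at the transition state: C5, N6 and N3 of one molecule, C9 and N4 of the other, in `COC(=O)[C:5]#[N+:6][N-:3]C.COC[C:9]#[N:4]>>COC[c:9]1[n:3](C)[n:6][c:5](C(=O)OC)[n:4]1`. The molecule that contributes three of these atoms is a chain: C5 is triply bonded to N6, which carries a formal positive charge, and N6 is singly bonded to N3, which carries a formal negative charge. A methyl ester group stands on C5, its carbonyl carbon bonded directly to that atom, and a methyl group stands on N3. The other molecule is methoxyacetonitrile, whose cyano group is the triple bond between C9 and N4; C9 bears a methylene group that carries a methoxy group. Two bonds form: C5-N4 joins the carbon end of the chain to the cyano nitrogen, and N3-C9 joins the nitrogen end of the chain to the cyano carbon. The triple bonds C5-N6 and N4-C9 become bonds of the new ring. The product is a neutral ring of five atoms, three of them nitrogen and two carbon. As drawn, this reaction is a 1,3-dipolar cycloaddition of a nitrile imine to a nitrile; a card (a summary in numbers, counted over reactions of one class) of that class is counted over 55 such reactions that we have computed ourselves; they all pair a nitrile imine with a nitrile whose cyano group stands on a saturated carbon or an aromatic ring, a cyanoformate ester, a carbamoyl cyanide, a sulfonyl cyanide, or an N,N-disubstituted cyanamide. The level is ωB97M-V/def2-TZVP//B3LYP-D3(BJ)/def2-SVP in the gas phase, the energies are electronic, and a barrier counts from the separated molecules. 5.7 kcal/mol is the card's median barrier, and 2.1 kcal/mol to 8.5 kcal/mol holds eight of ten of its barriers. The card checks itself: one member is left out and estimated by the median of the rest, and so each in turn; the mean miss is 2.3 kcal/mol, and 47% of the members are met within two kcal/mol. For this reaction the estimate, the median of the other members, is 5.6 kcal/mol. This reaction's barrier from the calculation itself is 7.9 kcal/mol. The range of eight in ten of the card's barriers has this one inside it. The estimate missed by 2.3 kcal/mol, too low; that is about as large as the card's mean error of 2.3 kcal/mol. At the saddle point, for C5-N4 eight of ten of the card's reactions have 1.96 Å to 2.38 Å, the card estimates 2.11 Å, and the calculation gives 2.10 Å; for N3-C9 eight of ten of the card's reactions have 2.14 Å to 2.70 Å, the card estimates 2.34 Å, and the calculation gives 2.41 Å. Of the two forming bonds, estimate and calculation have the same one as the longer: N3-C9.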